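In `CC(=O)[C:6]#[N+:2][O-:3].c1ccc([C:4]#[CH:7])nc1>>CC(=O)[c:6]1[n:2][o:3][c:4](-c2ccccn2)[cH:7]1`, do C6-C7 and O3-C4 have to be made, and does any bond have to be broken?

As drawn, from left to right, this step is a 1,3-dipolar cycloaddition of a nitrile oxide to an alkyne.

Yes, both of those bonds are new on the product side, and the drawing shows no bond gone from either molecule. Take the left side. One molecule is `CC(=O)[C:6]#[N+:2][O-:3]`, a nitrile oxide: C6 carries an acetyl group and is triple-bonded to N2, which bears the positive charge, and N2 is joined to O3, which bears the negative charge. The other is `[CH:7]#[C:4]c1ccccn1`, a terminal alkyne: C4 carries a pyridine ring through the ring carbon next to the ring nitrogen, and C7 carries one hydrogen. The right side is a single molecule, `CC(=O)[c:6]1[cH:7][c:4](-c2ccccn2)[o:3][n:2]1`. It holds a five-membered ring made of C6, N2, O3, C4 and C7, and it carries no formal charge. The new bond C6-C7 joins the acetyl-bearing carbon to the hydrogen-bearing end of the alkyne, and the new bond O3-C4 joins the oxygen to the pyridine-bearing end. In the new ring, C6-N2 and C7-C4 are no longer drawn as triple bonds.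

The energies are electronic, in the gas phase; each reaction energy is taken between the separate, relaxed molecules of the two sides; the geometries come from B3LYP-D3(BJ)/def2-SVP and stay the same at both levels. At B3LYP-D3(BJ)/def2-SVP this step's reaction energy is -88.6 kcal/mol; at B3LYP-D3(BJ)/def2-TZVP it is -82.1 kcal/mol; the shift is +6.5 kcal/mol. In this class, with 231 steps counted, the shift has a median of +6.5 kcal/mol, eight of ten from +5.4 kcal/mol to +7.7 kcal/mol; this step, one of those counted, lies inside that span. As to a further step of the class, its reaction energy at B3LYP-D3(BJ)/def2-SVP plus 6.5 kcal/mol stands for the one at B3LYP-D3(BJ)/def2-TZVP, allowing 1.2 kcal/mol, that span's farthest reach from its median; the margin tells how well the one level can stand in for the other in this class, not how accurate either is. Worked on this step, -88.6 kcal/mol plus 6.5 kcal/mol makes -82.1 kcal/mol: the value at B3LYP-D3(BJ)/def2-TZVP, to the tenth.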